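How far does the barrier of this step shift between two kinds of calculation, and what do I allow for on a next step of its kind?

Good question; let us begin with the groups in the drawing, `O=[C:3]1[CH2:5]/[C:6](=C\c2ccoc2)[O:2]1>>O=[C:3]=[O:2].C(c1ccoc1)=[C:6]=[CH2:5]`. The reactant `O=[C:3]1[CH2:5]/[C:6](=C\c2ccoc2)[O:2]1` is a four-membered ring of C3, C5, C6 and O2. C3 bears a carbonyl oxygen outside the ring, and its ring neighbours are O2 and C5. C5 is a methylene group between C3 and C6. C6 bears an exocyclic double bond to a carbon that carries a furan ring. As drawn, from left to right, this step is a loss of carbon dioxide from a 4-alkylidene beta-lactone to an allene. Now follow the bonds. C5-C3 breaks, and O2-C6 breaks; these two ring bonds share no atom. C3-O2 rises to a double bond. C3 now bears two double bonds to oxygen, in carbon dioxide, `O=C=O`. C5-C6 rises to a double bond. C6 now bears two double bonds, one to the methylene end C5 and one to the carbon with the furan ring, in the allene `C=C=Cc1ccoc1`.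

Geometries from B3LYP-D3(BJ)/def2-SVP; on them electronic energies in the gas phase, barriers from the reactant at its lowest located minimum. From B3LYP-D3(BJ)/def2-SVP to B3LYP-D3(BJ)/def2-TZVP this step's barrier goes from 48.8 kcal/mol to 45.0 kcal/mol: by -3.8 kcal/mol. For that change the class's median is -3.6 kcal/mol over 60 steps computed alike; eight of ten lie between -4.1 kcal/mol and -2.8 kcal/mol; this step lies inside that span. What carries over to a next step computed alike is the barrier at B3LYP-D3(BJ)/def2-SVP plus the class's median, with an allowance of 0.8 kcal/mol, as an estimate of the barrier at B3LYP-D3(BJ)/def2-TZVP: of the steps counted, eight of ten or more bear that out. If nothing is added, this step's barrier at B3LYP-D3(BJ)/def2-SVP is 3.8 kcal/mol off the one at B3LYP-D3(BJ)/def2-TZVP; the sum with the median, 45.2 kcal/mol, is 0.2 kcal/mol off, within the allowance. This step belongs to the 60 steps counted.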